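Student: When somebody quotes "the barrier" for this reaction, which number do they mean, and how many correct numbers are there?

Tutor: Let us begin with the structures as drawn: `C[N+:5](=[CH2:2])[N-:8]C(=O)C(F)(F)F.C1CC1[C:7]#[CH:4]>>C[N:5]1[CH2:2][CH:4]=[C:7](C2CC2)[N:8]1C(=O)C(F)(F)F`. In the first partner, N5 bears a methyl group and the formal positive charge, and it is double-bonded to the methylene carbon C2. Its neighbour N8 bears the formal negative charge and a trifluoroacetyl group. In the alkyne, C4 is the terminal carbon with its hydrogen, and C7 bears the cyclopropyl ring. Two bonds form, C2-C4 and N8-C7. C2-N5 drops to a single bond, and C4-C7, a triple bond on the left, stands as a double bond on the right. The product holds a five-membered ring. As drawn, from left to right, this step is a 1,3-dipolar cycloaddition of an azomethine imine to an alkyne.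

Now to your question, which really comes in several parts. How high does the saddle point of this step stand? From which starting point is that height counted? What happens to the number when the method changes, and when the surroundings change?

What follows is electronic energy at ωB97M-V/def2-TZVP on geometries from B3LYP-D3(BJ)/def2-SVP in the gas phase, with each barrier counted from the separated molecules, wherever nothing else is named. The saddle point of this step has a barrier that comes to 9.9 kcal/mol above the separated molecules, in electronic energy at ωB97M-V/def2-TZVP//B3LYP-D3(BJ)/def2-SVP in the gas phase. The two partners also form a complex, a minimum at the reactant end of the path and a starting point of its own. Counted from there, the same saddle point has a barrier that comes to 17.3 kcal/mol above the complex of the two partners, in electronic energy at ωB97M-V/def2-TZVP//B3LYP-D3(BJ)/def2-SVP in the gas phase.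

The structures themselves come from one method, and we can ask the same thing of that method alone. Counted from the complex of the two partners the barrier in electronic energy at B3LYP-D3(BJ)/def2-SVP in the gas phase is 9.7 kcal/mol higher than counted from the separated molecules. The depth of the complex is no sharp number here: in a double-zeta basis close partners borrow each other's basis functions, and that lowers both the complex and the transition state by a few kcal/mol against the separated molecules.

Now keep the structures fixed and change only the method used for the energy. Each method then supplies its own number for the same saddle point. In the calculation, one set of structures, the saddle point and the minima on both sides as optimised at B3LYP-D3(BJ)/def2-SVP, gives a barrier in electronic energy above the separated molecules in the gas phase of 3.2 kcal/mol at B3LYP-D3(BJ)/def2-SVP, 10.6 kcal/mol at M06-2X/def2-TZVP, 8.9 kcal/mol at ωB97X-D/6-311+G(d,p), 10.5 kcal/mol at ωB97X-D/def2-TZVP and 9.9 kcal/mol at ωB97M-V/def2-TZVP. Take the shifts one at a time. In electronic energy in the gas phase, the change from B3LYP-D3(BJ)/def2-SVP to M06-2X/def2-TZVP//B3LYP-D3(BJ)/def2-SVP raises the barrier, counted from the separated molecules, by 7.4 kcal/mol. For the next method, in electronic energy in the gas phase, the change from B3LYP-D3(BJ)/def2-SVP to ωB97X-D/def2-TZVP//B3LYP-D3(BJ)/def2-SVP raises the barrier, counted from the separated molecules, by 7.3 kcal/mol. With the same functional in another basis set, in electronic energy in the gas phase, the change from B3LYP-D3(BJ)/def2-SVP to ωB97X-D/6-311+G(d,p)//B3LYP-D3(BJ)/def2-SVP raises the barrier, counted from the separated molecules, by 5.7 kcal/mol.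

Last come the surroundings, with two continuum models for each of two solvents. Going from the gas phase to a conductor-like polarizable continuum model of toluene at B3LYP-D3(BJ)/def2-SVP, in electronic energy, raises the barrier, counted from the separated molecules, by 1.5 kcal/mol, and going from the gas phase to the SMD (solvation model based on density) continuum model of toluene at B3LYP-D3(BJ)/def2-SVP, in electronic energy, raises the barrier, counted from the separated molecules, by 1.2 kcal/mol. For the other solvent, going from the gas phase to a conductor-like polarizable continuum model of acetonitrile at B3LYP-D3(BJ)/def2-SVP, in electronic energy, raises the barrier, counted from the separated molecules, by 2.6 kcal/mol, and going from the gas phase to the SMD (solvation model based on density) continuum model of acetonitrile at B3LYP-D3(BJ)/def2-SVP, in electronic energy, raises the barrier, counted from the separated molecules, by 2.1 kcal/mol.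

And where does the step lead? This step has a reaction energy of -47.0 kcal/mol between the minima at the two ends of the path, in electronic energy at B3LYP-D3(BJ)/def2-SVP in the gas phase. It also shows a reaction energy of -47.2 kcal/mol between the minima at the two ends of the path, in electronic energy at ωB97M-V/def2-TZVP//B3LYP-D3(BJ)/def2-SVP in the gas phase.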